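The forecaster could see the structures, the bonds that change, the level and the medium, and it could see no number of the calculation. The reaction as drawn is `CC(C)C/[CH:1]=[CH:9]/[CH2:3][B:7](C)C>>CC(C)C[C@@H:1]([B:7](C)C)[CH:9]=[CH2:3]`. The step drawn here, read from left to right, is a 1,3-borotropic shift of an allylboron compound.

On the left side, B7 carries two methyl groups and is bonded to C3, a methylene end of the chain. C3 is joined by a single bond to C9, and C9 is joined by a double bond to C1. C1 carries the isobutyl group. On the right side, B7 stands on C1, which still carries the isobutyl group, and the double bond now joins C9 to C3, a terminal methylene group. Boron has three carbon neighbours on both sides: two methyl carbons and one carbon of the chain. Reading across the arrow, B7-C3 breaks and B7-C1 forms. C3-C9 rises to a double bond, and C9-C1 drops to a single bond. The two methyl groups and the isobutyl chain take part in none of these changes.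

The forecaster pictured a bridged transition state with B7 partly bonded to both C1 and C3. It reasoned that the three chain carbons would share the pi electrons. The forecaster judged that the right side should lie somewhat above the left, since the alkene would lose alkyl substitution and boron would move onto the substituted carbon C1. The forecaster reasoned that this slight climb would nudge the barrier up a little. The forecaster argued that the two ends were nearly equivalent electronically, so the transition state should be close to symmetric. Both distances from boron to the end carbons should be stretched beyond a normal single bond. The bond to C1 was expected to be slightly shorter than the bond to C3, given the uphill direction. The forecaster concluded that the transition state should be central.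

How high does the climb go? Barriers are counted from the reactant at its lowest located minimum; unless something else is named they are given in electronic energy, in the gas phase, at ωB97M-V/def2-TZVP//B3LYP-D3(BJ)/def2-SVP. For the two sides of the step, the calculation has a reaction energy in electronic energy between the separate, relaxed molecules of the two sides at ωB97M-V/def2-TZVP//B3LYP-D3(BJ)/def2-SVP in the gas phase that comes to 2.9 kcal/mol. For the passage over the saddle point, the step has a barrier in electronic energy above the reactant at its lowest located minimum at ωB97M-V/def2-TZVP//B3LYP-D3(BJ)/def2-SVP in the gas phase that comes to 12.9 kcal/mol. The blind forecast of 14.0 kcal/mol for the barrier in electronic energy above the reactant at its lowest located minimum at ωB97M-V/def2-TZVP//B3LYP-D3(BJ)/def2-SVP in the gas phase was 1.1 kcal/mol too high, which counts as a hit.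

What kind of motion crosses the saddle point? The optimised structure has a single imaginary frequency of 245i cm-1. Of the stretching of the two forming and breaking bonds in the imaginary mode, B7-C3 makes up 74%, and of the stretching of the two forming and breaking bonds in the imaginary mode, B7-C1 makes up 26%. The path has a single stage.

Now the two bonds to boron, beginning with the one that is lost. The calculation places B7-C3 at 1.59 Å at the reactant end of the path. Along the path comes B7-C3 at 1.91 Å at the transition state. The forecast of 2.18 Å for B7-C3 was 0.27 Å too long. On the other side of boron stands B7-C1 at 1.76 Å. The forecast of 2.12 Å for B7-C1 was 0.36 Å too long. The path ends with B7-C1 at 1.59 Å at the product end of the path. B7-C3 at the transition state, 1.91 Å, is longer than B7-C1, 1.76 Å.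

Charge and bonding come next. By bond order is meant the Wiberg bond order in the IAO basis, by charge the IAO charge, at B3LYP-D3(BJ)/def2-SVP. Boron starts with a charge of 0.35 e on B7 at the reactant end of the path and reaches a charge of 0.19 e on B7 at the transition state. The methylene end starts with a charge of -0.38 e on C3 at the reactant end of the path and reaches a charge of -0.30 e on C3 at the transition state. The carbon bearing the isobutyl group starts with a charge of -0.14 e on C1 at the reactant end of the path and reaches a charge of -0.17 e on C1 at the transition state.

How far has each bond come at the saddle point? Around boron the structure has a bond order of 0.64 for B7-C1 and a bond order of 0.52 for B7-C3. Within the carbon chain it has a bond order of 1.35 for C3-C9 and a bond order of 1.20 for C9-C1. B7-C1 has made 67% of its change in bond order, and B7-C3 has made 49% of its change in bond order. At the transition state, B7-C3 is less advanced than B7-C1. On average the two forming and breaking bonds stand at 58% of their change in bond order at the transition state. The blind forecast that the transition state would be central holds: the transition state is central.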